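`CC(N)(N)[N@+:1]1(N)[N-:6][N:3]1C`

Look at two bonds today, N1-N3 and N6-N3, in the reaction as drawn: `CC(N)(N)[N@+:1]1(N)[N-:6][N:3]1C>>CC(N)(N)[N:1](N)/[N:6]=[N:3]/C`. N1-N3 breaks. N6-N3 rises to a double bond. Where do these atoms sit? On the left, N1, N3 and N6 form a ring of three nitrogen atoms. N1 carries the formal positive charge, N6 carries the formal negative charge, and N3 bears a methyl group. N1 also holds an amino group and a carbon that bears a methyl group and two amino groups. What do you have on the right? The ring is open, both formal charges are gone, and you see a chain in which N6 stays attached to N1 and N3 keeps its methyl group.

The saddle point of this step and the minima on both sides of it were optimised at B3LYP-D3(BJ)/def2-SVP in the gas phase. Every other level you meet today is a single point on those same structures. That leaves you with open questions. How high is the barrier? How large is the reaction energy? And how far do these numbers differ from level to level?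

One convention comes before any number: what follows is electronic energy at B3LYP-D3(BJ)/def2-SVP in the gas phase wherever nothing else is named, with each barrier counted from the minimum at the reactant end of the path.

Take the geometry's own level to begin with. What does it cost to open the ring? The calculation gives a 13.2 kcal/mol barrier in electronic energy above the minimum at the reactant end of the path at B3LYP-D3(BJ)/def2-SVP in the gas phase. And between the two ends of the path? There you have a reaction energy of -68.2 kcal/mol in electronic energy between the minima at the two ends of the path at B3LYP-D3(BJ)/def2-SVP in the gas phase.

Now turn to B3LYP/def2-SVP, which has the same basis set and leaves out the dispersion term. The step there has a 12.3 kcal/mol barrier in electronic energy above the minimum at the reactant end of the path at B3LYP/def2-SVP//B3LYP-D3(BJ)/def2-SVP in the gas phase. For its two ends you get a reaction energy of -70.2 kcal/mol in electronic energy between the minima at the two ends of the path at B3LYP/def2-SVP//B3LYP-D3(BJ)/def2-SVP in the gas phase. What has the dispersion term done to the barrier? At B3LYP-D3(BJ)/def2-SVP, in electronic energy, the D3(BJ) dispersion term moves the barrier, counted from the minimum at the reactant end of the path, by 0.9 kcal/mol, which counts as about the same.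

Next comes M06-2X/def2-TZVP, with another functional and another basis set. What stands for the barrier now? The step has a 20.3 kcal/mol barrier in electronic energy above the minimum at the reactant end of the path at M06-2X/def2-TZVP//B3LYP-D3(BJ)/def2-SVP in the gas phase. For its two ends you get a reaction energy of -62.1 kcal/mol in electronic energy between the minima at the two ends of the path at M06-2X/def2-TZVP//B3LYP-D3(BJ)/def2-SVP in the gas phase. Set that barrier beside the one you began with: going from B3LYP-D3(BJ)/def2-SVP to M06-2X/def2-TZVP//B3LYP-D3(BJ)/def2-SVP, in electronic energy in the gas phase, raises the barrier, counted from the minimum at the reactant end of the path, by 7.0 kcal/mol.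

One level remains, and it keeps the basis set of the level before it. And the barrier here? The step has a 17.9 kcal/mol barrier in electronic energy above the minimum at the reactant end of the path at ωB97M-V/def2-TZVP//B3LYP-D3(BJ)/def2-SVP in the gas phase. For its two ends you get a reaction energy of -63.9 kcal/mol in electronic energy between the minima at the two ends of the path at ωB97M-V/def2-TZVP//B3LYP-D3(BJ)/def2-SVP in the gas phase. Once again, set the barrier beside the one you began with: going from B3LYP-D3(BJ)/def2-SVP to ωB97M-V/def2-TZVP//B3LYP-D3(BJ)/def2-SVP, in electronic energy in the gas phase, raises the barrier, counted from the minimum at the reactant end of the path, by 4.7 kcal/mol.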